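What can I read off this step from its structures alone?

Start with the drawing: `N#CC[N:8]=[N+:7]=[N-:3].CN(C)C(=O)[C:1]#[CH:9]>>CN(C)C(=O)[c:1]1[n:8](CC#N)[n:7][n:3][cH:9]1`. The step drawn here, read from left to right, is a 1,3-dipolar cycloaddition of an azide to an alkyne. On the left stand two molecules. The azide is a chain of three nitrogen atoms, N8, N7 and N3, drawn with a positive charge on N7 and a negative charge on N3. Its end atom N8 carries a cyanomethyl group, and its other end, N3, carries nothing further. The alkyne has a triple bond between C1 and C9; C1 carries the dimethylamide group through its carbonyl carbon, and C9 carries a hydrogen atom. On the right stands one neutral molecule, a triazole: a five-membered ring of three nitrogen atoms and two carbon atoms. Two bonds are new there. N8-C1 forms between the substituted end of the azide and the substituted end of the alkyne, which places the cyanomethyl group and the dimethylamide group on neighbouring ring atoms. N3-C9 forms between the bare end of the azide and the carbon that bears the hydrogen atom. No bond breaks outright: C1-C9, a triple bond on the left, and N8-N7 and N7-N3, double bonds on the left, stand as ring bonds on the right, and the formal charges on N7 and N3 are gone.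

Throughout this class two molecules become one; a single level serves throughout, B3LYP-D3(BJ)/def2-SVP in the gas phase, for geometries and harmonic frequencies too; both reaction energies are taken between the separate, relaxed molecules of the two sides, the reactant side's energy being taken off the product side's. The correction of this step is +5.3 kcal/mol: its reaction energy is -78.5 kcal/mol in electronic energy and -73.2 kcal/mol with zero-point energy. The correction is a change in zero-point energy, the energy that every vibration keeps even at absolute zero: two molecules end as one, so free motion has turned into further vibrations, and the product side holds more zero-point energy. Whatever the class, over 22,029 computed steps in which two molecules become one, the largest with 28 non-hydrogen atoms, the median of the corrections is +4.5 kcal/mol and four in five fall between +3.4 kcal/mol and +5.6 kcal/mol; a step of an unknown class can go by this: add 4.5 kcal/mol to its electronic reaction energy, give or take 1.1 kcal/mol. That count is mostly of cycloadditions, though, and a whole class of any kind can lie outside its margin. In this one class 427 steps are counted: median correction +4.9 kcal/mol, four fifths of them between +4.3 kcal/mol and +5.3 kcal/mol; the step told here stands at the upper end of that range. The reaction energy with zero-point energy of a further step of this class is estimated by its electronic reaction energy plus 4.9 kcal/mol, the margin being 0.6 kcal/mol, as far as that range reaches from the median; the margins told here describe the correction's spread, not the reaction energy's accuracy. For this step the coarser estimate is -74.0 kcal/mol, the computed value -73.2 kcal/mol: 0.8 kcal/mol away, inside the coarser rule's margin of 1.1 kcal/mol. Worked with the class's median, -78.5 kcal/mol plus 4.9 kcal/mol comes to -73.6 kcal/mol, 0.4 kcal/mol from the computed -73.2 kcal/mol, inside the class's margin of 0.6 kcal/mol; on this step the class's rule is the closer of the two.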